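Reading `C[N-:9][N+:3]#[C:1]C(F)(F)F.[CH2:6]=[CH2:8]>>C[N:9]1[N:3]=[C:1](C(F)(F)F)[CH2:6][CH2:8]1` from left to right, the bonds to be made are C1-C6 and N9-C8. As drawn, from left to right, this step is a 1,3-dipolar cycloaddition of a nitrile imine to an alkene. The left side holds two molecules. One is `C[N-:9][N+:3]#[C:1]C(F)(F)F`, whose reacting chain runs C1, N3, N9: C1 is triple-bonded to N3, N3 bears the formal positive charge and N9 the formal negative charge. C1 carries a trifluoromethyl group and N9 a methyl group. The other molecule is ethene, `[CH2:6]=[CH2:8]`, two methylene ends, C6 and C8, joined by a double bond, with two hydrogens on each carbon. The right side holds one neutral molecule, `C[N:9]1[CH2:8][CH2:6][C:1](C(F)(F)F)=[N:3]1`, whose ring of five atoms runs N9, N3, C1, C6, C8 and closes through N9-C8. None of the connections drawn on the left is gone; what is gone is multiple-bond character and the pair of formal charges. C6-C8 drops to a single bond, and C1-N3, drawn triple on the left, is drawn double on the right. N9 has three single bonds in the product, to the methyl carbon, N3 and C8, and C6 stands between C1 and C8 as a ring methylene.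

The comparison is of electronic energies in the gas phase; one set of geometries, optimised at B3LYP-D3(BJ)/def2-SVP, serves both levels; each reaction energy is taken between the separate, relaxed molecules of the two sides. This step's reaction energy is -66.4 kcal/mol at B3LYP/def2-SVP and -71.7 kcal/mol at B3LYP-D3(BJ)/def2-SVP: the reaction energy shifts by -5.3 kcal/mol. Among the 323 steps counted for this class, the shift has a median of -7.1 kcal/mol, eight of ten from -9.2 kcal/mol to -5.6 kcal/mol; this step is among those counted and lies over that span. As to a further step of the class, the reaction energy at B3LYP-D3(BJ)/def2-SVP is estimated as the one at B3LYP/def2-SVP less 7.1 kcal/mol, allowing 2.1 kcal/mol (how far the span above reaches from its median); such a margin covers the move from one level to the other and says nothing of the error left at the second. Applied to this step, the rule turns -66.4 kcal/mol into -73.5 kcal/mol (less 7.1 kcal/mol); the value computed at B3LYP-D3(BJ)/def2-SVP is -71.7 kcal/mol; the difference, 1.8 kcal/mol, is inside the margin; since the margin is the span's longer side, a step beyond the end nearer the median can still lie inside it.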